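`C[C:9]1=[CH:11][C@H:3]2[C:2](=O)[O:5][C@@H:4]1[CH:7]=[C:1]2C(F)(F)F>>C[c:9]1[cH:11][cH:3][c:1](C(F)(F)F)[cH:7][cH:4]1.O=[C:2]=[O:5]`

`C[C:9]1=[CH:11][C@@H:3]2[C:2](=O)[O:5][C@H:4]1[CH:7]=[C:1]2c1cccs1>>C[c:9]1[cH:11][cH:3][c:1](-c2cccs2)[cH:7][cH:4]1.O=[C:2]=[O:5]`

Read from left to right, both reactions drawn here are of one class: each is a retro-Diels-Alder loss of carbon dioxide from the bicyclic adduct of a 2-pyrone and an alkyne.

The single change between the two structures is the group on C1: a trifluoromethyl group in the trifluoromethyl member, and in the 2-thienyl member a 2-thienyl group, bound through a carbon of its five-membered sulfur-containing ring. Each reactant is a bicyclic lactone with two bridgehead carbons, C3 and C4, each bearing one hydrogen. Three bridges of two atoms join these bridgeheads: the carbonyl carbon C2 with the ring oxygen O5, the double bond between C11 and C9, with a methyl group on C9, and the double bond between C7 and C1. In both reactions two bonds break, C3-C2 and C4-O5, and no new bond forms between atoms that were apart. O5-C2 rises to a double bond. C3-C11, C3-C1, C9-C4 and C4-C7, drawn single in the reactant, gain double-bond character. C1 keeps its three neighbours and is not an end of either breaking bond. It is bonded directly to C3, which loses C3-C2, and it reaches C4 through C7. The changed group therefore sits next to a bridgehead at which a bond breaks. The products of each reaction are carbon dioxide and a benzene ring formed from C3, C11, C9, C4, C7 and C1, with the methyl group on C9 and the varied group on C1, opposite each other across the ring.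

The kind of energy and the medium stay the same throughout: electronic energy, in the gas phase; a gap is called only where it is larger than 1.0 kcal/mol; either member's barrier starts from the reactant at its lowest located minimum; both levels use one set of geometries, optimised at B3LYP-D3(BJ)/def2-SVP.

At B3LYP-D3(BJ)/def2-SVP one finds a barrier of 16.1 kcal/mol for the trifluoromethyl member and of 14.4 kcal/mol for the 2-thienyl member; the 2-thienyl member's is the lower by 1.7 kcal/mol.

For the trifluoromethyl member the barrier at B3LYP-D3(BJ)/def2-TZVP is 14.5 kcal/mol, for the 2-thienyl member it is 12.4 kcal/mol; the 2-thienyl member's is the lower by 2.1 kcal/mol.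

The trifluoromethyl member's barrier moves by -1.6 kcal/mol from B3LYP-D3(BJ)/def2-SVP to B3LYP-D3(BJ)/def2-TZVP, the 2-thienyl member's by -2.0 kcal/mol; taken as the 2-thienyl member's barrier less the trifluoromethyl member's, the gap is -1.7 kcal/mol at B3LYP-D3(BJ)/def2-SVP and -2.1 kcal/mol at B3LYP-D3(BJ)/def2-TZVP, a move of 0.4 kcal/mol.

Among 329 counted pairs that 247 reactions of the class form, the sizes of the moves have these medians: 1.6 kcal/mol for a barrier, 0.2 kcal/mol for a gap; for eight of ten gaps the move is 0.3 kcal/mol or less; taken over the 129 pairs whose gap is called at B3LYP-D3(BJ)/def2-SVP: the same order at B3LYP-D3(BJ)/def2-TZVP in 111, the other order in none, too close to call in 18; this pair is among those counted.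

With a further pair of the class in view, the estimate of the gap at B3LYP-D3(BJ)/def2-TZVP is the gap at B3LYP-D3(BJ)/def2-SVP, to within 0.3 kcal/mol in eight cases of ten; a barrier by itself moves by 1.6 kcal/mol in the median, at least twice as far as a gap (0.2 kcal/mol); none of these numbers says how accurate either level is.

The gap of this pair moves by 0.4 kcal/mol, which lies beyond the 0.3 kcal/mol that covers eight cases of ten; the 2-thienyl member has the lower barrier at B3LYP-D3(BJ)/def2-SVP and at B3LYP-D3(BJ)/def2-TZVP alike: the order holds.

How often such an estimate holds was counted on some computed cases of the class; for further cases it may hold less often.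

With the geometries unchanged, a better level, ωB97M-V/def2-TZVP, gives barriers of 21.2 kcal/mol for the trifluoromethyl member and 19.4 kcal/mol for the 2-thienyl member.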